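In `C[C:2]#[N+:7][S-:3]`, C2 carries a methyl group and is joined by a triple bond to N7, which bears a formal positive charge; S3, bonded to N7, ends the chain and bears a formal negative charge. In `COC(=O)[C:9](C1CC1)=[O:5]`, C9 is double-bonded to O5 and carries two further groups: a cyclopropyl ring and the carbonyl carbon of a methyl ester. The reaction as drawn is `C[C:2]#[N+:7][S-:3].COC(=O)[C:9](C1CC1)=[O:5]>>COC(=O)[C@:9]1(C2CC2)[C:2](C)=[N:7][S:3][O:5]1`. As drawn, from left to right, this step is a 1,3-dipolar cycloaddition of a nitrile sulfide to a carbonyl group. This way round is one of two ways in which these two partners could add; calculation alone does not settle which way such partners take in an experiment. Two bonds form, C2-C9 and S3-O5. C9-O5 drops to a single bond, and C2-N7, triple in the reactant, is drawn double in the product. The two partners thus close a five-membered ring of two carbons, one nitrogen, one sulfur and one oxygen, and the cyclopropyl ring and the ester group both stand on one ring carbon. Three questions are open at this point. How high is the saddle point between the two ends of the step? Is that height a single number, or does it depend on how the energy is evaluated? And where does the path end? A height needs a convention: unless something else is named, barriers are counted from the separated molecules and given in electronic energy, in the gas phase, at ωB97M-V/def2-TZVP//B3LYP-D3(BJ)/def2-SVP. The calculation gives a 14.6 kcal/mol barrier above the separated molecules, in electronic energy at ωB97M-V/def2-TZVP//B3LYP-D3(BJ)/def2-SVP in the gas phase. That figure is one of several for the same saddle point, since the structures can stay fixed while the method of evaluating their energy changes. Keeping the structures of the saddle point and of the minima on both sides as B3LYP-D3(BJ)/def2-SVP gave them, the barrier in electronic energy above the separated molecules in the gas phase is 10.5 kcal/mol at B3LYP-D3(BJ)/def2-SVP, 21.4 kcal/mol at B3LYP/6-31G(d), 13.8 kcal/mol at B3LYP-D3(BJ)/def2-TZVP and 14.6 kcal/mol at ωB97M-V/def2-TZVP. Two of these figures can also be stated as shifts from the level that supplied the geometries. With B3LYP-D3(BJ)/def2-SVP as the reference, B3LYP/6-31G(d)//B3LYP-D3(BJ)/def2-SVP gives a barrier, counted from the separated molecules, that is 10.9 kcal/mol higher, in electronic energy in the gas phase. With B3LYP-D3(BJ)/def2-SVP as the reference, B3LYP-D3(BJ)/def2-TZVP//B3LYP-D3(BJ)/def2-SVP gives a barrier, counted from the separated molecules, that is 3.3 kcal/mol higher, in electronic energy in the gas phase. The surrounding medium comes last, with two continuum models for each of two solvents. For the first solvent, the barrier, counted from the separated molecules, rises by 5.5 kcal/mol on the way from the gas phase into a conductor-like polarizable continuum model of acetonitrile, at B3LYP-D3(BJ)/def2-SVP, in electronic energy, and the barrier, counted from the separated molecules, rises by 6.6 kcal/mol on the way from the gas phase into the SMD (solvation model based on density) continuum model of acetonitrile, at B3LYP-D3(BJ)/def2-SVP, in electronic energy. For the second solvent, the barrier, counted from the separated molecules, rises by 2.9 kcal/mol on the way from the gas phase into a conductor-like polarizable continuum model of toluene, at B3LYP-D3(BJ)/def2-SVP, in electronic energy, and the barrier, counted from the separated molecules, rises by 4.8 kcal/mol on the way from the gas phase into the SMD (solvation model based on density) continuum model of toluene, at B3LYP-D3(BJ)/def2-SVP, in electronic energy. Beyond the saddle point, the path reaches the ring product. The step has a reaction energy that comes to -3.0 kcal/mol between the minima at the two ends of the path, in electronic energy at B3LYP-D3(BJ)/def2-SVP in the gas phase. It also has a reaction energy that comes to -15.5 kcal/mol between the minima at the two ends of the path, in electronic energy at ωB97M-V/def2-TZVP//B3LYP-D3(BJ)/def2-SVP in the gas phase.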